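In `COC[N:4]=[N+:3]=[N-:1].Fc1cccc([C:5]#[CH:7])c1>>COC[n:4]1[n:3][n:1][c:5](-c2cccc(F)c2)[cH:7]1`, the bonds to be made are N4-C7 and N1-C5, and none is to be broken. The step drawn here, read from left to right, is a 1,3-dipolar cycloaddition of an azide to an alkyne. The azide is methoxymethyl azide: a methyl group sits on an oxygen, that oxygen sits on a methylene carbon, and the methylene carbon carries N4. Its chain of three nitrogens runs N4, N3, N1, with a formal positive charge on N3 and a formal negative charge on N1. N3 bears no substituent, and N1 is the terminal nitrogen of the chain. The alkyne has a terminal carbon, C7, which carries one hydrogen. Its other carbon, C5, carries a benzene ring, and a fluorine stands meta to the alkyne on that ring. N4-C7 joins the nitrogen bearing the methylene carbon to the hydrogen-bearing carbon. N1-C5 joins the terminal nitrogen to the carbon bearing the fluorophenyl group. C7-C5, drawn as a triple bond in the alkyne, is a ring bond in the product. That product is a triazole, a five-membered ring of three nitrogens and two carbons, and it is drawn with no formal charge. In the ring, C7 stands between N4 and C5, and N3 stands between N4 and N1. Barriers are told in electronic energy, at B3LYP-D3(BJ)/def2-SVP; the geometries are those optimised in the gas phase, and a solvent model enters by single-point energies on them; barriers are heights above the separated molecules. This step's barrier is 14.4 kcal/mol in the gas phase and 15.8 kcal/mol in a conductor-like polarizable continuum model of acetonitrile; that makes a shift of +1.4 kcal/mol. In the class as counted, 486 steps, the shifts centre on a median of +2.0 kcal/mol, with eight of ten inside +1.0 kcal/mol to +3.1 kcal/mol; this step belongs to those counted and lies within that span. For a further step that belongs to this class, its barrier in the gas phase plus 2.0 kcal/mol stands for the one in the conductor-like model of acetonitrile; the margin on that is 1.1 kcal/mol, the farthest that the span runs from its median; no error of a continuum model is in that margin, only the spread of the shift; at 1.1 kcal/mol the margin is over half of the median's 2.0 kcal/mol: the rule says which way the barrier shifts rather than how far. Carried out on this step, the rule gives 14.4 kcal/mol plus 2.0 kcal/mol, that is 16.4 kcal/mol; in the conductor-like model of acetonitrile the calculation finds 15.8 kcal/mol, and that leaves 0.6 kcal/mol, inside the margin; without the 2.0 kcal/mol of the rule the gap is 1.4 kcal/mol.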